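`C[C:8]#[C:3]C.Fc1c(F)c(F)c([S:2][OH:7])c(F)c1F`

One group changes between these two reactions, the aryl group on S2: pentafluorophenyl in one member, 3-methoxyphenyl in the other. Everything else, the alkyne included, is identical. The pentafluorophenyl member is drawn as `C[C:8]#[C:3]C.Fc1c(F)c(F)c([S:2][OH:7])c(F)c1F>>C/[CH:8]=[C:3](\C)[S@:2](c1c(F)c(F)c(F)c(F)c1F)=[O:7]`, and the 3-methoxyphenyl member as `C[C:8]#[C:3]C.COc1cccc([S:2][OH:7])c1>>COc1cccc([S@:2](/[C:3](C)=[CH:8]/C)=[O:7])c1`.

Reading the drawings from left to right, H7 leaves O7 and lands on C8, and C3 bonds to S2. Two bonds form, C8-H7 and C3-S2, and one breaks, O7-H7. The triple bond of `C[C:8]#[C:3]C` ends up as a double bond. S2 starts with the ring and the hydroxyl oxygen O7 on it; at the end it carries C3 as well, with O7 drawn as a double bond. The changed group therefore sits directly on an atom that gains a bond, and O7, which gives up H7, is attached to that same atom. The ring itself takes part in no bond change.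

As someone choosing between these two partners, I have three questions. How high is the barrier with each group? Do the bonds stand differently at the two transition states? Where does each reaction end?

What follows is electronic energy at ωB97M-V/def2-TZVP on geometries from B3LYP-D3(BJ)/def2-SVP in the gas phase, with each barrier counted from the separated molecules, wherever nothing else is named. For the two barriers, from the pentafluorophenyl member to the 3-methoxyphenyl member the barrier in electronic energy above the separated molecules at ωB97M-V/def2-TZVP//B3LYP-D3(BJ)/def2-SVP in the gas phase goes down by 3.6 kcal/mol, from 19.2 kcal/mol to 15.6 kcal/mol.

Now the two transition states. The charges are IAO charges and the bond orders are of Wiberg's kind, in the IAO basis, at B3LYP-D3(BJ)/def2-SVP. The transition state is central in both members.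

Start at S2, where the group sits. How far has C3-S2 come against C8-H7? At the transition state of the 3-methoxyphenyl member, C8-H7 and C3-S2 are about equally far along.

Next comes the moving hydrogen. How do the breaking O7-H7 and the forming C8-H7 stand against each other in each member? At the transition state of the pentafluorophenyl member, O7-H7 and C8-H7 are about equally far along, and O7-H7 and C8-H7 are about equally far along at the transition state of the 3-methoxyphenyl member.

What about overall progress, how evenly the bonds change, and the charges on the other reacting atoms? The two members are about the same in the mean share of their change in bond order that the three forming and breaking bonds have made, the charge on C8, the charge on C3, the charge on O7, the charge on H7 and the synchronicity, all at the transition state.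

Then the atom that carries the group: what charge sits on S2? The charge on S2 at the transition state of the 3-methoxyphenyl member, 0.62 e, is more negative than that at the transition state of the pentafluorophenyl member, 0.65 e.

Now the far end of the step, with the products set beside each other. The reaction energy in electronic energy between the separate, relaxed molecules of the two sides at ωB97M-V/def2-TZVP//B3LYP-D3(BJ)/def2-SVP in the gas phase for the 3-methoxyphenyl member, -27.9 kcal/mol, is lower than that for the pentafluorophenyl member, -23.7 kcal/mol.

One check remains: how much does the barrier comparison depend on the method? The barrier in electronic energy above the separated molecules at B3LYP-D3(BJ)/def2-SVP in the gas phase for the 3-methoxyphenyl member, 9.5 kcal/mol, is lower than that for the pentafluorophenyl member, 12.9 kcal/mol.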